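`C[C:9](=[O:5])[C:8](C(F)(F)F)=[C:4]=[O:10].[CH:1]#[CH:7]>>C[c:9]1[o:5][cH:1][cH:7][c:4](=[O:10])[c:8]1C(F)(F)F`

`C[C:9](=[O:5])[C:8](C1CCCC1)=[C:4]=[O:10].[CH:1]#[CH:7]>>C[c:9]1[o:5][cH:1][cH:7][c:4](=[O:10])[c:8]1C1CCCC1`

Each of the two reactions drawn here, read from left to right, is a [4+2] cycloaddition of an alpha-oxoketene with an alkyne to a 4H-pyran-4-one.

The single change between the two structures sits on C8: the trifluoromethyl member carries a trifluoromethyl group there, and the cyclopentyl member carries a cyclopentyl group. The rest of the two drawings is the same. In each ketene partner, C8 also bears an acetyl group, whose carbon C9 holds a methyl and is double-bonded to O5. C8 is double-bonded to C4, the middle carbon of the ketene, and C4 carries O10. The other partner is acetylene, with C1 and C7 joined by a triple bond.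

In both members, two bonds form: O5-C1 and C4-C7. No bond breaks outright. As drawn, C9-C8 rises to a double bond, O5-C9 drops to a single bond, C8-C4 drops to a single bond, and C1-C7 goes from a triple to a double bond. C8 forms neither new bond, but it is the direct neighbour of C4, so the varied group stands one atom away from the new C4-C7 bond.

Each product is a six-membered ring holding one oxygen. In it, O5 is the ring oxygen, O10 is the ketone oxygen on C4, and the methyl stays on C9.

Either member's barrier starts from the separated molecules; no lower barrier is named where the two lie within 1.0 kcal/mol; every barrier below is an electronic energy in the gas phase; the geometries come from B3LYP-D3(BJ)/def2-SVP for both levels.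

At B3LYP-D3(BJ)/def2-SVP the barrier is 15.1 kcal/mol for the trifluoromethyl member and 18.5 kcal/mol for the cyclopentyl member; between the two lies a gap of 3.4 kcal/mol, the trifluoromethyl member being the lower.

At ωB97M-V/def2-TZVP, the trifluoromethyl member has a barrier of 22.4 kcal/mol and the cyclopentyl member one of 25.1 kcal/mol: the two lie 2.7 kcal/mol apart, and the trifluoromethyl member has the lower barrier.

The barriers move by +7.3 kcal/mol for the trifluoromethyl member and by +6.6 kcal/mol for the cyclopentyl member between B3LYP-D3(BJ)/def2-SVP and ωB97M-V/def2-TZVP; with its sign, as the cyclopentyl member's barrier less the trifluoromethyl member's, the gap reads +3.4 kcal/mol and then +2.7 kcal/mol: a move of 0.7 kcal/mol.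

For the 299 pairs counted in this class, which 216 reactions make up, the same change of level moves a barrier by 7.6 kcal/mol in the median and a pair's gap by 0.5 kcal/mol, sizes without sign; eight of ten gaps move by 0.9 kcal/mol or less; the order that is called at B3LYP-D3(BJ)/def2-SVP, in 196 pairs, stands at ωB97M-V/def2-TZVP in 168, is turned round in none and is too close to call in 28; this pair is one of those counted.

When a further pair of the class is taken up, the gap at ωB97M-V/def2-TZVP is usually found within 0.9 kcal/mol of the gap at B3LYP-D3(BJ)/def2-SVP; a barrier by itself moves by 7.6 kcal/mol in the median, at least twice as far as a gap (0.5 kcal/mol); how true either level is lies outside these numbers.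

Here the gap moves by 0.7 kcal/mol and so lies within the 0.9 kcal/mol that eight of ten keep; the trifluoromethyl member has the lower barrier at B3LYP-D3(BJ)/def2-SVP and at ωB97M-V/def2-TZVP alike: the order holds.

How often such an estimate holds was counted on some computed cases of the class; for further cases it may hold less often.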